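Student: What does a chemist who sees only the drawn structures forecast for this ring closure, and how high and how far along does the calculation put the saddle point?

Tutor: The forecaster thought at once of a hydrogen shift joined to a ring closure, all in a single event. Let me put the structures beside that thought. The reactant is `CC(C[CH:5](C)C)[C:7](N)=[O:9]` and the product is `CC1C[C:5](C)(C)[C:7]1(N)[OH:9]`. In the reactant H5 sits on C5, a carbon that also carries two methyl groups, and C7 is the carbonyl carbon, bonded to an amino group and doubly bonded to O9. In the product the C5-C7 bond forms and closes a carbocycle of four atoms. The O9-H5 bond forms, giving a hydroxyl group on C7. The C5-H5 bond breaks. The C7-O9 bond drops to a single bond. The reacting atoms H5, C5, C7 and O9 form a ring of four atoms at the transition state.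

Now the reasoning behind the forecast. The forecaster reasoned that the hydrogen would have to reach the oxygen over a short chain, with a strongly bent alignment of carbon, hydrogen and oxygen. It reasoned that such a constrained transfer should be costly. The forecaster judged the amide carbonyl a poor electrophile, since the amino group was thought to donate into it. The forecaster argued that the bond from C5 to its hydrogen, though tertiary, would get no help from any neighbouring group. From these points it expected a barrier that would put the thermal reaction out of reach. The forecaster assumed that the small ring and the loss of the amide's internal stabilisation would make the product costly in energy, so it expected a late transition state. From that lateness it inferred that C5-H5 should be well stretched and that O9-H5 should be close to a hydroxyl bond.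

Then the calculation, geometry before energy. The saddle point shows lengths of 2.45 Å for C5-C7 and 1.06 Å for O9-H5 and 1.83 Å for C5-H5 at the transition state. A word on terms: by bond order is meant the Wiberg bond order in the IAO basis, by charge the IAO charge, at B3LYP-D3(BJ)/def2-SVP on the data set's geometries. The calculation gives a bond order of 0.20 for C5-C7 at the transition state, a bond order of 0.58 for O9-H5 and a bond order of 0.20 for C5-H5. The carbonyl bond shows a bond order of 1.17 for C7-O9. On how far each has come: C5-C7 has made 22% of its change in bond order, and O9-H5 has made 67% of its change in bond order. For the breaking bond, C5-H5 has made 78% of its change in bond order. Over all three, on average the three forming and breaking bonds stand at 56% of their change in bond order. Regarding the new carbon-carbon bond: C5-H5 is further along than C5-C7 at the transition state, and at the transition state, C5-C7 is less advanced than O9-H5. The charges complete this view of the four reacting atoms: the calculation gives a charge of -0.29 e on C5 at the transition state and a charge of 0.33 e on H5. It also gives a charge of -0.51 e on O9 and a charge of 0.45 e on C7.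

Now the energies, and the convention comes with them: barriers are counted from the reactant as the data set optimised it on its own; unless something else is named they are given in electronic energy, in the gas phase, at B3LYP-D3/TZVP. Bond orders and charges are ours, at B3LYP-D3(BJ)/def2-SVP on the geometries of the RGD1 data set; the energies are that set's own, at B3LYP-D3/TZVP; the set assigned the saddle point to this reaction with a trained classifier, and it reports no path followed from it at a DFT level. For the forward direction the calculation gives a barrier in electronic energy at B3LYP-D3/TZVP in the gas phase (above the reactant as the data set optimised it on its own) that comes to 89.9 kcal/mol. Between the two sides it gives a reaction energy in electronic energy at B3LYP-D3/TZVP in the gas phase (between the molecules of the two sides, each as the data set optimised it on its own) that comes to 31.8 kcal/mol. For the way back it gives a reverse barrier in electronic energy at B3LYP-D3/TZVP in the gas phase (above the product as the data set optimised it on its own) that comes to 58.1 kcal/mol.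

That leaves the four items of the forecast, one at a time. On the height: the blind forecast of 62.0 kcal/mol for the barrier in electronic energy at B3LYP-D3/TZVP in the gas phase (above the reactant as the data set optimised it on its own) was 27.9 kcal/mol too low. On the character of the saddle point: the blind forecast that the transition state would be late does not hold: this is a central transition state. On the new bond to oxygen: the blind forecast of 1.25 Å for O9-H5 at the transition state was 0.19 Å too long. On the bond that breaks: the forecast of 1.40 Å for C5-H5 was 0.43 Å too short.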